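`C1CC([C:4]2(C3CCC3)[N:3]=[N:6][CH2:1][S:8]2)C1`

Two cyclobutyl groups sit on C4, the ring carbon that also carries N3 and S8; C1, bonded to S8 and N6, is a bare methylene. The step as drawn: `C1CC([C:4]2(C3CCC3)[N:3]=[N:6][CH2:1][S:8]2)C1>>C1CC([C-:4](C2CCC2)[S+:8]=[CH2:1])C1.[N:3]#[N:6]`. The step drawn here, read from left to right, is a loss of dinitrogen from a 2,5-dihydro-1,3,4-thiadiazole to a reactive thiocarbonyl ylide, which goes on to a thiirane in the Barton-Kellogg olefination.

Left side, one molecule. It has a five-membered ring of two carbons, two nitrogens and one sulfur, and the cyclobutyl groups add two four-membered rings. Inside the five-membered ring, N6-N3 is drawn as a double bond.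

Two bonds break: C1-N6 and N3-C4. That cuts both nitrogens out of the ring as one unit and opens the ring.

Right side, two molecules. One is dinitrogen, where N6-N3 is the triple bond. The other is the open-chain ylide, with S8 between C4 and C1. No atom pair is bonded on the right that was unbonded on the left. The new feature is in the ylide: C1-S8 rises to a double bond, which makes the methylene end doubly bonded to sulfur. S8 carries a formal plus charge. C4 carries a formal minus charge and has no hydrogen; its partners are S8 and the two cyclobutyl carbons.

Reaction energies are differences between the separate, relaxed molecules of the two sides; electronic energies in the gas phase are used throughout; one set of geometries, optimised at B3LYP-D3(BJ)/def2-SVP, serves both levels. For this step the calculation gives a reaction energy of 15.7 kcal/mol at B3LYP-D3(BJ)/def2-SVP and of 4.3 kcal/mol at B3LYP-D3(BJ)/def2-TZVP: a shift of -11.4 kcal/mol. In this class, with 31 steps counted, the median shift is -9.8 kcal/mol, with eight of ten between -10.9 kcal/mol and -8.9 kcal/mol; this step, one of those counted, lies under that span. For a further step of this class, the reaction energy at B3LYP-D3(BJ)/def2-TZVP is estimated as the one at B3LYP-D3(BJ)/def2-SVP less 9.8 kcal/mol, usually to within 1.1 kcal/mol (how far the span above reaches from its median); such a margin covers the move from one level to the other and says nothing of the error left at the second. For this step the rule yields 15.7 kcal/mol less 9.8 kcal/mol, that is 5.9 kcal/mol, against 4.3 kcal/mol at B3LYP-D3(BJ)/def2-TZVP; 1.6 kcal/mol apart, outside the margin.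

How often such an estimate holds was counted on some computed cases of the class; for further cases it may hold less often.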